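`[CH2:9]=[N+:7]=[N-:8].FC(F)[C:3]#[CH:2]>>FC(F)[C:3]1=[CH:2][N:8]=[N:7][CH2:9]1`

`CC[CH:9]=[N+:7]=[N-:8].FC(F)[C:3]#[CH:2]>>CC[C@H:9]1[N:7]=[N:8][CH:2]=[C:3]1C(F)F`

Taken from left to right as drawn, the one reaction is a 1,3-dipolar cycloaddition of a diazo compound to an alkyne and so is the other.

Notes to self: the left-hand side of the hydrogen member and of the ethyl member holds the same alkyne, `FC(F)[C:3]#[CH:2]`, where C2 carries a hydrogen and C3 the difluoromethyl group. Also common to both is the diazo unit: C9 joined to N7 and N7 joined to N8, with the plus charge drawn on N7 and the minus charge on N8. The right-hand side of each is one neutral molecule, a ring of five atoms running C3, C2, N8, N7, C9 and back to C3. Two bonds form, the same two in both members: C9-C3 and N8-C2. Nothing is cut outright: every connection of the left-hand side is still there on the right-hand side. C9-N7 drops to a single bond, C3-C2 drops to a double bond, and the two formal charges are gone. The one group that is changed sits on C9: the hydrogen member has a hydrogen there, beside the other hydrogen of its methylene end, and the ethyl member has an ethyl group. C9 is an atom whose bonds change, so on the left-hand side the group stands directly on such an atom. On the right-hand side it is still on C9, the ring carbon between N7 and C3.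

Reaction energies are ranked with their signs, the more negative being the lower, and not ranked at 1.0 kcal/mol or less apart; only the medium changes; the reaction energies stay electronic and at B3LYP-D3(BJ)/def2-SVP; for both members the reaction energy is taken between the separate, relaxed molecules of the two sides, right-hand side less left-hand side; reactants and products keep their gas-phase structures, and the solvent model is applied to these in a single-point calculation.

In the gas phase, -58.7 kcal/mol is computed as the reaction energy of the hydrogen member, -62.2 kcal/mol as that of the ethyl member; the two differ by 3.5 kcal/mol, with the ethyl member the lower.

In a conductor-like polarizable continuum model of acetonitrile the hydrogen member shows a reaction energy of -60.2 kcal/mol, the ethyl member one of -63.0 kcal/mol: the ethyl member is lower in reaction energy by 2.8 kcal/mol.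

Run the ethyl member's reaction forwards and the hydrogen member's backwards, on paper: the energy of that exchange is the ethyl member's reaction energy less the hydrogen member's.

The step from the gas phase to the conductor-like model of acetonitrile changes the reaction energy of the hydrogen member by -1.5 kcal/mol and that of the ethyl member by -0.8 kcal/mol; the difference was -3.5 kcal/mol and becomes -2.8 kcal/mol: a change of 0.7 kcal/mol.

From 315 reactions of this class 329 pairs were formed and counted: this change of medium shifts a reaction energy by 1.0 kcal/mol and the difference within a pair by 0.6 kcal/mol, median sizes; in eight pairs out of ten the difference changes by at most 1.6 kcal/mol; a lower member can be named in the gas phase in 261 pairs: in the conductor-like model of acetonitrile the same member is lower in 227, the other in none, and the call is too close in 34; that count includes this pair.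

For one more pair from the class, estimate the difference in the conductor-like model of acetonitrile by the one in the gas phase; eight times out of ten the two lie within 1.6 kcal/mol; of the 261 ranked pairs the ranking survives in 227; for a single reaction energy the median shift is 1.0 kcal/mol, above the difference's 0.6 kcal/mol yet under two times that; the accuracy of the continuum model is not what these counts test.

In this pair the difference changes by 0.7 kcal/mol, within the rule's 1.6 kcal/mol; in the gas phase as in the conductor-like model of acetonitrile, the lower reaction energy belongs to the ethyl member.

How often such an estimate holds was counted on some computed cases of the class; for further cases it may hold less often.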